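`Br[C:6]([CH:9]=[CH2:8])=[CH2:3].CC(=O)OC[CH:7]=[O:5]`

Both reactions keep the same diene, `Br[C:6]([CH:9]=[CH2:8])=[CH2:3]`, and the same reacting pair of atoms in the partner: the aldehyde carbon C7 and its oxygen O5. Drawn for the first member, the reaction is `Br[C:6]([CH:9]=[CH2:8])=[CH2:3].CC(=O)OC[CH:7]=[O:5]>>CC(=O)OC[C@H:7]1[CH2:3][C:6](Br)=[CH:9][CH2:8][O:5]1`. In both members C3-C7 and C8-O5 form, C6-C9 rises to a double bond, C3-C6, C8-C9 and C7-O5 drop to single bonds, and a ring of six atoms closes. What differs is the group on C7: acetoxymethyl in `CC(=O)OC[CH:7]=[O:5]`, difluoromethyl in `[O:5]=[CH:7]C(F)F`. C7 gains a bond in this reaction, and the change therefore sits directly on a reacting atom.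

What has to be known? Does the swap alter the barrier at all, and by how much? Does it touch the bond forming at C7, the bond forming at O5, or both? Does the end of the reaction shift with it?

One convention covers all that comes: unless the sentence names something else, read every energy as electronic energy at ωB97M-V/def2-TZVP on geometries from B3LYP-D3(BJ)/def2-SVP in the gas phase and every barrier as measured from the separated molecules. Take the barrier: going from the acetoxymethyl member to the difluoromethyl member lowers the barrier in electronic energy above the separated molecules at ωB97M-V/def2-TZVP//B3LYP-D3(BJ)/def2-SVP in the gas phase by 3.9 kcal/mol, from 22.9 kcal/mol to 19.0 kcal/mol.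

Two barriers are two numbers, and a sceptic wants to see the transition states as well. To read them, note that bond orders are Wiberg bond orders in the IAO basis and charges are IAO charges, at B3LYP-D3(BJ)/def2-SVP. Begin at the carbon that carries the group, with C3-C7, and then turn to C8-O5. Which of the two has come further in the difluoromethyl member? There, C3-C7 is further along than C8-O5 at the transition state of the difluoromethyl member. How evenly do the bonds change in each member? The calculation finds that the synchronicity at the transition state of the difluoromethyl member, 0.79, is smaller than that at the transition state of the acetoxymethyl member, 0.85.

What sits on the substituted carbon itself? C7 carries 0.16 e on C7 at the transition state of the acetoxymethyl member, beside 0.14 e on C7 at the transition state of the difluoromethyl member. And the overall progress and the other reacting atoms? Here the two members are about the same in the mean share of their change in bond order that the two forming bonds have made, the charge on C3, the charge on C8 and the charge on O5, all at the transition state.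

Where does the step end? For the two products, the reaction energy in electronic energy between the separate, relaxed molecules of the two sides at ωB97M-V/def2-TZVP//B3LYP-D3(BJ)/def2-SVP in the gas phase for the difluoromethyl member, -34.7 kcal/mol, is lower than that for the acetoxymethyl member, -29.3 kcal/mol.

And how do the two barriers compare with the method behind the geometries? In the calculation, the barrier in electronic energy above the separated molecules at B3LYP-D3(BJ)/def2-SVP in the gas phase for the difluoromethyl member, 12.9 kcal/mol, is lower than that for the acetoxymethyl member, 17.0 kcal/mol.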